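`C[C:4](=[O:1])/[CH:8]=[C:9](/C(F)F)[CH3:5]`

Read as drawn, the reactant has O1 doubly bonded to C4, and C4 carries a methyl group. C4 is joined to C8, and C8 is doubly bonded to C9. C9 carries a difluoromethyl group and the methyl carbon C5, and H5 is one of the three hydrogens on C5. The route from C5 to O1 through the skeleton runs over C9, C8 and C4. The reaction as drawn is `C[C:4](=[O:1])/[CH:8]=[C:9](/C(F)F)[CH3:5]>>C/[C:4]([OH:1])=[CH:8]/[C:9](C(F)F)=[CH2:5]`.

The step drawn here, read from left to right, is a [1,5] sigmatropic shift of hydrogen from a methyl group, cis to the carbonyl group, to the oxygen of an enone or enal, giving a dienol.

The drawing marks one bond that forms, H5-O1, and one that breaks, H5-C5. The skeleton between them is redrawn in the same step: C5-C9 rises to a double bond, C9-C8 drops to a single bond, C8-C4 rises to a double bond, and C4-O1 drops to a single bond. In the product, C4 bears O1 as a hydroxyl group, and C9 bears C5 as a methylene end. The methyl group on C4 and the difluoromethyl group on C9 appear on both sides of the arrow. The drawing gives the two ends; the energies between them and the place of the transition state it leaves open.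

Unless something else is named, barriers are counted from the minimum at the reactant end of the path and given in electronic energy, in the gas phase, at B3LYP-D3(BJ)/def2-SVP. In what comes, charges are IAO charges and bond orders are Wiberg bond orders in the IAO basis. Along the path the bonds change in one stage.

Where does the transition state lie? The transition state is reached at 40% of the stretch of the path in which the bonds change. For H5 and its bonds to C5 and O1, the point at 40% of the stretch of the path in which the bonds change has an electronic energy at B3LYP-D3(BJ)/def2-SVP in the gas phase of 28.7 kcal/mol above the minimum at the reactant end of the path, with 1.24 Å for H5-O1 (bond order 0.43), 1.40 Å for H5-C5 (0.43).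

How high is the climb to that transition state? The calculation gives a 28.7 kcal/mol barrier at B3LYP-D3(BJ)/def2-SVP in the gas phase, in electronic energy, above the minimum at the reactant end of the path. Beside it stands a 31.4 kcal/mol barrier at ωB97M-V/def2-TZVP//B3LYP-D3(BJ)/def2-SVP in the gas phase, in electronic energy, above the minimum at the reactant end of the path.

And how far have H5-O1 and H5-C5 changed at that transition state? The two forming and breaking bonds have made 53% of their change in bond order at the transition state, on average: by that measure (under 40% early, over 60% late) it is central; where it lies on the way, in per cent of the stretch, is another measure.

Beyond the transition state the bonds to read are still H5-O1 and H5-C5, and the point at 76% of the stretch of the path in which the bonds change has an electronic energy at B3LYP-D3(BJ)/def2-SVP in the gas phase of 18.8 kcal/mol above the minimum at the reactant end of the path, with 0.99 Å for H5-O1 (bond order 0.74), 1.77 Å for H5-C5 (0.10).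

The point at 76% of that stretch is not the path's end: its energy stands 8.4 kcal/mol above the minimum at the product end of the path. The step as a whole comes out with a 10.4 kcal/mol reaction energy at B3LYP-D3(BJ)/def2-SVP in the gas phase, in electronic energy, between the minima at the two ends of the path.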